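`[CoH:1]<-1(<-[CH:3](COc2ccccc2C(c2cnccc2)=O)=[CH2:5]1)(<-[C-:4]#[O+])(<-[C-]#[O+])<-[C-]#[O+]`

The aryloxymethyl group on C3, whose benzene ring carries a pyridyl ketone beside the ether oxygen, is the same on both sides of this step, and C5 stays bonded to Co1 throughout. The step is drawn here: `[CoH:1]<-1(<-[CH:3](COc2ccccc2C(c2cnccc2)=O)=[CH2:5]1)(<-[C-:4]#[O+])(<-[C-]#[O+])<-[C-]#[O+]>>[Co:1]([CH2:5][CH2:3]COc1c(C(c2cnccc2)=O)cccc1)(<-[C-]#[O+])(<-[C-:4]#[O+])<-[C-]#[O+]`. What kind of step is this? What happens here is a hydride shift from cobalt to the inner carbon of a bound alkene. Which bonds take part? C3-H1 forms, and Co1-H1 and Co1-C3 pass into an agostic contact. The source of the geometries and energies is the neural network potential OrbMol v2; OrbMol v2 aims to copy ωB97M-V/def2-TZVPD, and a small network taught at that level on similar steps corrected energies and geometries alike. Arrows mark atoms through which ligands lend electrons to the metal, and arrows from neighbouring carbons stand together for one side-on hold. What sits on the metal? Beside the hydride H1 and the side-on alkene C3-C5, the ligands of Co1 at the start include three carbon monoxide ligands. At the end the drawing gives Co1 an alkyl ligand through C5 in their company. At the start the alkene is already lined up with the bond from Co1 to H1. On Co1, C4 starts opposite H1, and at the end it stands beside H1.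

The forecaster was given the structures, the type of step, the method and a remark on the start, but no number. The forecaster judged the cobalt electron-rich but saturated, and it reasoned that the carbon monoxide ligand C4 weakened and activated the Co1-H1 bond. It expected little reorganisation on the way, and it judged a step of this type on a cobalt carbonyl hydride to be very easy, with a very low barrier. It reasoned that the aryloxymethyl group on C3 made the alkene a slightly poorer donor and hardly touched the barrier, and it treated the distant ketone and pyridine ring as spectators. It expected the vacant site of the product to be partly filled by a hydrogen from the new C3-H1 bond, or perhaps by the ether oxygen. It weighed a strong carbon-hydrogen bond and a cobalt-carbon bond against the lost hold on the alkene and the metal-hydride bond, and it expected a moderate net gain. With a low barrier and a downhill step, it placed the saddle point early to middling, with Co1-H1 stretched only a little and C3-H1 still long.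

What did the calculation find? The complex was treated as a singlet throughout. One arrangement of the ligands was computed. Gas-phase electronic energy is meant, counted from the starting minimum. The path from the start crosses a saddle point 2.6 kcal/mol above the start. The barrier rests on one initial conformer. How did the forecast of the barrier fare? The guess for the barrier, 3.5 kcal/mol, was 0.9 kcal/mol too high. How far downhill does the step run? The second minimum sits 3.2 kcal/mol below the first, and the saddle point demands 5.8 kcal/mol for the reverse step. The guess for the end minus the start, -7.0 kcal/mol, turned out 3.8 kcal/mol too low. How firm are these energies? In one direction, forward or back, the barrier lies near the method's error. Zero-point energy is left out of the electronic energies, while a hydrogen moves in this step.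

What does the saddle point look like? Before the step Co1-H1 is 1.48 Å, at the transition state 1.50 Å, after the step 1.75 Å. On Co1-H1 at the saddle point the forecaster gave 1.54 Å, which is 0.04 Å too long. How does the new bond develop? C3-H1 goes from 1.61 Å in the transition state to 1.16 Å after the step. On C3-H1 in the transition state the forecaster named 1.70 Å, which is 0.09 Å too long. How does the carbon framework follow? At the saddle point C3-C5 is 1.40 Å; it is 1.36 Å before the step and 1.50 Å after the step. Co1-C5 moves from 2.07 Å in the transition structure to 1.96 Å after the step. Co1-C4 runs from 1.80 Å before the step to 1.77 Å at the saddle point and to 1.78 Å after the step. What holds the moving hydrogen on its way? Co1-C3 stands at 2.13 Å at the transition state, against 2.21 Å before the step and 2.23 Å after the step. At the transition state the angle Co1-H1-C3 comes to 87°, and the angle C5-Co1-H1 measures 88° at the saddle point. What remains on the metal after the step? At the end H1 and C3 are held by Co1 in an agostic contact that is not drawn. How wide was the search? No other reactive group of the molecule was examined. Only this one step of the cycle was computed. The calculation did not choose which carbon ends on cobalt; the drawing set it.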